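Two ions stand on the left of this case. The anion `CC[O-:9]` carries its negative charge on O9, and O9 has a single neighbour, the methylene carbon of an ethyl group. The cation `CC(C)C[S@@+:3](C)[CH3:5]` carries its positive charge on S3, which holds three carbon groups: an isobutyl group through its methylene carbon, an unlabelled methyl group, and the methyl carbon C5. The branching carbon of the isobutyl group stands two bonds from S3. C5 bears three hydrogens, and its fourth bond goes to S3.

The reaction as drawn is `CC[O-:9].CC(C)C[S@@+:3](C)[CH3:5]>>CC[O:9][CH3:5].CC(C)C[S:3]C`. As drawn, from left to right, this step is a bimolecular nucleophilic substitution at an onium salt by an anion.

Comparing the two sides, one bond forms and one breaks: O9-C5 forms, and C5-S3 breaks. C5 is the one atom that changes partners, from S3 to O9. The ethyl group stays on O9 in the neutral ether `CC[O:9][CH3:5]`, which now carries C5 as its methyl group. The isobutyl group and the unlabelled methyl group stay on S3 in the neutral sulfide `C[S:3]CC(C)C`. S3 ends with two carbon groups where it had three, and O9 ends with two carbon neighbours where it had one. Both formal charges of the left side are gone on the right.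

What follows is electronic energy at B3LYP-D3(BJ)/ma-def2-SVP (with p functions on hydrogen) in a conductor-like polarizable continuum model of acetonitrile, with each barrier counted from the complex of the two partners, wherever nothing else is named; the geometries were optimised in that medium too. By bond order is meant the Wiberg bond order in the IAO basis, by charge the IAO charge.

The atoms to read along the path are O9, C5 and S3, through the two bonds between them. 1% into the stretch of the path in which the bonds change, the electronic energy at B3LYP-D3(BJ)/ma-def2-SVP (with p functions on hydrogen) in a conductor-like polarizable continuum model of acetonitrile stands at 9.0 kcal/mol above the complex of the two partners; O9-C5 is 2.50 Å long (bond order 0.06), C5-S3 is 1.85 Å long (0.93).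

Where does the transition state lie on this path? 36% of the stretch of the path in which the bonds change lies before the transition state. Judged by how far the bond changes have come at the transition state, 34% on average (under 40% early, over 60% late), the transition state is early; the per cent of the stretch says where it lies on the way, which is another measure.

How high does the transition state stand above the complex? The calculation finds a 15.3 kcal/mol barrier above the complex of the two partners, in electronic energy at B3LYP-D3(BJ)/ma-def2-SVP (with p functions on hydrogen) in a conductor-like polarizable continuum model of acetonitrile. Beside it stands a 19.9 kcal/mol barrier above the complex of the two partners, in electronic energy at ωB97M-V/def2-TZVP//B3LYP-D3(BJ)/ma-def2-SVP (with p functions on hydrogen) in a conductor-like polarizable continuum model of acetonitrile. The path has a single stage.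

The two bonds to read once more are O9-C5 and C5-S3, on the product side of the transition state. 49% into the stretch of the path in which the bonds change, the electronic energy at B3LYP-D3(BJ)/ma-def2-SVP (with p functions on hydrogen) in a conductor-like polarizable continuum model of acetonitrile stands at 13.1 kcal/mol above the complex of the two partners; O9-C5 is 2.00 Å long (bond order 0.47), C5-S3 is 2.28 Å long (0.44).

From the point at 49% of that stretch the energy has 47.2 kcal/mol yet to fall to the minimum at the product end of the path. Overall, the calculation gives a -34.1 kcal/mol reaction energy between the minima at the two ends of the path, in electronic energy at B3LYP-D3(BJ)/ma-def2-SVP (with p functions on hydrogen) in a conductor-like polarizable continuum model of acetonitrile.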